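Let us begin with what stands on the board. On the diene `CO/[CH:9]=[CH:3]/[CH:8]=[CH2:7]` a methoxy group stands on C9, and the other terminus, C7, is a bare methylene end. Between them lie C3 and C8, the inner carbons of the diene. On the partner `CS(=O)(=O)/[CH:1]=[CH:2]/C` a methylsulfonyl group stands on C1 and a methyl group on C2. Two bonds form, and they close a ring of six atoms, but the ends can be paired in two ways.

If C7 goes to C2 and C9 goes to C1, the methoxy and methylsulfonyl groups end up on neighbouring ring carbons. That is the ortho pairing, `CO/[CH:9]=[CH:3]/[CH:8]=[CH2:7].CS(=O)(=O)/[CH:1]=[CH:2]/C>>CO[C@@H:9]1[CH:3]=[CH:8][CH2:7][C@@H:2](C)[C@@H:1]1S(C)(=O)=O`. If C7 goes to C1 and C9 goes to C2, the methoxy group ends up next to the methyl group. That is the meta pairing, `CO/[CH:9]=[CH:3]/[CH:8]=[CH2:7].CS(=O)(=O)/[CH:1]=[CH:2]/C>>CO[C@@H:9]1[CH:3]=[CH:8][CH2:7][C@H:1](S(C)(=O)=O)[C@H:2]1C`. In both pairings C8-C3 rises to a double bond. C7-C8 drops to a single bond, and C3-C9 and C1-C2 drop to single bonds as well.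

Each pairing goes by two names, endo and exo. That gives us four paths from the same two molecules: endo ortho, endo meta, exo meta and exo ortho. On all four, the reacting atoms form a ring of six atoms at the transition state.

Before we open the calculation, let us retell what a forecaster made of these structures blind. The forecaster reasoned that the methoxy group on C9 would raise the coefficient on C7. The forecaster reasoned that the sulfonyl group on C1 would deplete C2. It expected that the largest coefficients would pair up in an attack of C7 on C2. The forecaster expected that both ortho paths would sit below both meta paths, and that the meta paths would suffer from mismatched polarization. Within each pairing the forecaster expected that endo would lie below exo, by a smaller margin than the split between ortho and meta. The forecaster reasoned that the endo orientation would give the sulfonyl group some interaction with the developing diene system. The forecaster expected that the barriers would rise from the endo ortho path through the exo ortho path and the endo meta path to the exo meta path.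

Barriers are counted from the separated molecules; unless something else is named they are given in electronic energy, in the gas phase, at ωB97M-V/def2-TZVP//B3LYP-D3(BJ)/def2-SVP. As to the order of the four barriers in the calculation, the blind forecast that the barriers would rise in the order the endo ortho path, the exo ortho path, the endo meta path and the exo meta path does not hold: in rising order of the barrier in electronic energy above the separated molecules at ωB97M-V/def2-TZVP//B3LYP-D3(BJ)/def2-SVP in the gas phase: the exo ortho path, 16.5 kcal/mol; the exo meta path, 17.7 kcal/mol, and the endo ortho path, 17.9 kcal/mol, about the same; the endo meta path, 19.5 kcal/mol.

Now we walk up to each transition state and look at the two new bonds. One convention goes on the board beforehand: bond orders are Wiberg bond orders in the IAO basis, at B3LYP-D3(BJ)/def2-SVP. For the first ortho geometry, the optimised structure has lengths of 2.03 Å for C7-C2 and 2.50 Å for C9-C1 at the transition state of the endo ortho path. In this structure, C7-C2 has made 50% of its change in bond order, and C9-C1 has made 26% of its change in bond order. Beside it we draw the second ortho geometry, with lengths of 1.99 Å for C7-C2 and 2.70 Å for C9-C1 at the transition state of the exo ortho path. Here, C7-C2 has made 50% of its change in bond order, and C9-C1 has made 21% of its change in bond order.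

Now the meta pairing. The calculation gives lengths of 2.15 Å for C7-C1 and 2.30 Å for C9-C2 at the transition state of the endo meta path. For these two bonds, C7-C1 has made 41% of its change in bond order, and C9-C2 has made 33% of its change in bond order. The remaining geometry has lengths of 2.23 Å for C7-C1 and 2.24 Å for C9-C2 at the transition state of the exo meta path. There, C7-C1 has made 38% of its change in bond order, and C9-C2 has made 35% of its change in bond order.

With all four geometries drawn, we come back to the barriers and set the two exo paths side by side. The calculation finds that the barrier in electronic energy above the separated molecules at ωB97M-V/def2-TZVP//B3LYP-D3(BJ)/def2-SVP in the gas phase of the exo ortho path lies 1.2 kcal/mol below that of the exo meta path. The exo ortho path is favoured over the exo meta path, of the paths computed. Turning to the first endo path, the barrier in electronic energy above the separated molecules at ωB97M-V/def2-TZVP//B3LYP-D3(BJ)/def2-SVP in the gas phase of the exo ortho path lies 1.4 kcal/mol below that of the endo ortho path. And for the second endo path, the barrier in electronic energy above the separated molecules at ωB97M-V/def2-TZVP//B3LYP-D3(BJ)/def2-SVP in the gas phase of the exo ortho path lies 3.0 kcal/mol below that of the endo meta path. Over all four paths we have a range of 3.0 kcal/mol between the lowest and the highest value of the barrier in electronic energy above the separated molecules at ωB97M-V/def2-TZVP//B3LYP-D3(BJ)/def2-SVP in the gas phase in the series.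

What sets the four transition states apart? We ask the same question of each: how do its two new bonds compare? At the transition state of the endo ortho path, C7-C2 is further along than C9-C1. In the same way, C7-C2 is further along than C9-C1 at the transition state of the exo ortho path. Moving to the meta pairing, C9-C2 at the transition state of the endo meta path, 2.30 Å, is longer than C7-C1, 2.15 Å. C7-C1 at the transition state of the exo meta path, 2.23 Å, and C9-C2, 2.24 Å, are about the same. In bond order too, at the transition state of the exo meta path, C7-C1 and C9-C2 are about equally far along. As for where the saddle points stand on the way from the two molecules to the ring, the transition state is early in all four paths.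

Now we look at the products. The ortho pairing has a reaction energy on the endo ortho path of -42.6 kcal/mol in electronic energy between the separate, relaxed molecules of the two sides at ωB97M-V/def2-TZVP//B3LYP-D3(BJ)/def2-SVP in the gas phase. Its exo partner shows a reaction energy on the exo ortho path of -41.7 kcal/mol in electronic energy between the separate, relaxed molecules of the two sides at ωB97M-V/def2-TZVP//B3LYP-D3(BJ)/def2-SVP in the gas phase. For the meta pairing we write down a reaction energy on the endo meta path of -41.2 kcal/mol in electronic energy between the separate, relaxed molecules of the two sides at ωB97M-V/def2-TZVP//B3LYP-D3(BJ)/def2-SVP in the gas phase. Its exo partner comes to a reaction energy on the exo meta path of -42.4 kcal/mol in electronic energy between the separate, relaxed molecules of the two sides at ωB97M-V/def2-TZVP//B3LYP-D3(BJ)/def2-SVP in the gas phase.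

One last column goes on the board, for the reader to set beside the barriers above. The calculation has a barrier on the exo ortho path of 5.7 kcal/mol in electronic energy above the separated molecules at B3LYP-D3(BJ)/def2-SVP in the gas phase. The next entry is a barrier on the endo ortho path of 8.0 kcal/mol in electronic energy above the separated molecules at B3LYP-D3(BJ)/def2-SVP in the gas phase. Then we add a barrier on the exo meta path of 8.9 kcal/mol in electronic energy above the separated molecules at B3LYP-D3(BJ)/def2-SVP in the gas phase. The column closes with a barrier on the endo meta path of 9.8 kcal/mol in electronic energy above the separated molecules at B3LYP-D3(BJ)/def2-SVP in the gas phase.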